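In `[H]/N=[C:4](/N)[N:7](C)[N:2]=[CH2:3]>>[H]/N=[C:4](/N)[N+:2](=[CH2:3])[N-:7]C` the bond to be made is C4-N2 and the bond to be broken is N7-C4. What is called its class here: steps of two public data sets, computed anew, whose bonds form, break and change in order between the same elements and in the same pattern as this one's.

The reactant is an open chain with no ring: a neutral guanidine whose central carbon, C4, carries three nitrogen atoms. These are an imine nitrogen with one hydrogen, an amino nitrogen with two hydrogens, and N7. N7 is a branch point of the molecule. It has three neighbours, all joined to it by single bonds: C4, the carbon of a methyl group, and N2. N2 has two neighbours, N7 and the methylene carbon C3, and its link to C3 is drawn as a double bond. That end of the chain is a formaldehyde hydrazone. The reaction is an isomerisation, with the same atoms on both sides of the arrow and no net charge on either side. The unit that travels is C4 with its imine and amino nitrogens, and it passes between two nitrogen atoms that are directly bonded to each other. N7 and N2 stay joined by a single bond, the methyl group stays on N7, and C3 remains a methylene end drawn doubly bonded to N2. New in the product is the C4-N2 bond. N2 has three neighbours and bears a formal positive charge. N7, left with N2 and the methyl carbon, bears a formal negative charge. C4 still has three nitrogen neighbours, with N2 in the place of N7. The product is an azomethine imine, open-chain like the reactant.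

Counted from the minimum at the reactant end of the path: electronic energies, gas phase, geometries from B3LYP-D3(BJ)/def2-SVP throughout. The barrier of this step: 70.8 kcal/mol at B3LYP/def2-SVP; 71.5 kcal/mol at B3LYP-D3(BJ)/def2-SVP; the move, +0.7 kcal/mol. Of its class 59 steps are computed alike: for them that move has a median of +0.3 kcal/mol, and eight of ten lie between -0.6 kcal/mol and +0.7 kcal/mol: this step lies at the upper edge of that span. The class's median move, +0.3 kcal/mol, is small: what counts on a next step of this class computed alike is the allowance: the barrier at B3LYP/def2-SVP with the median added came within 0.9 kcal/mol of the barrier at B3LYP-D3(BJ)/def2-SVP in eight of ten or more of these steps. This step's own sum, 71.1 kcal/mol, misses its barrier at B3LYP-D3(BJ)/def2-SVP by 0.4 kcal/mol: within the allowance; without the median added the miss is 0.7 kcal/mol; this step is one of the 59 steps counted.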